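I start with what is drawn. One partner is `CN(C)[c:4]1nc[cH:5][n:7][n:6]1`, a six-membered ring with three nitrogens. A dimethylamino group sits on C4. C4 is bonded to N6 in the ring. C5 carries a hydrogen and is bonded to N7. N6 and N7 are neighbours. C4 and C5 stand para to each other across the ring. The other partner is `c1cncc([C:9]#[CH:2])c1`. C9 and C2 are joined by a triple bond. C9 carries a pyridine ring, and C2 is the terminal carbon with its hydrogen.

Now the whole step as drawn: `CN(C)[c:4]1nc[cH:5][n:7][n:6]1.c1cncc([C:9]#[CH:2])c1>>CN(C)[c:4]1nc[cH:5][cH:2][c:9]1-c1cccnc1.[N:7]#[N:6]`. Two bonds form, C4-C9 and C5-C2. Two bonds break, C4-N6 and N7-C5. N6 and N7 leave as dinitrogen. In the drawn product C4 and C9 are neighbours, each still with its group. C5 and C2 are neighbours too, each still with its hydrogen. The new ring in the drawn product holds C4, C9, C2, C5, the unlabelled ring nitrogen and the unlabelled ring carbon. The methyl groups stay on their nitrogen. I commit to this reading of the drawing and go on.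

As drawn, from left to right, this step is a Diels-Alder reaction of a triazine or pyridazine with an alkyne in which dinitrogen leaves in the same kinetic step. From the saddle point the path followed at this level leads down to the aromatic ring and dinitrogen and passes the bicyclic adduct's geometry without stopping at a minimum.

Now I need terms for the numbers. The level is B3LYP-D3(BJ)/def2-SVP in the gas phase, the energies are given in electronic energy and a barrier is counted from the complex of the two partners, unless something else is named. The bond orders are of Wiberg's kind, in the IAO basis and the charges are IAO charges.

How high is the climb? The calculation gives a barrier of 24.8 kcal/mol above the complex of the two partners, in electronic energy at B3LYP-D3(BJ)/def2-SVP in the gas phase. Beside it stands a barrier of 31.9 kcal/mol above the complex of the two partners, in electronic energy at ωB97M-V/def2-TZVP//B3LYP-D3(BJ)/def2-SVP in the gas phase.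

Where does the transition state lie? The transition state comes at 16% of the stretch of the path in which the bonds change. Judged by how far the bond changes have come at the transition state, 20% on average (under 40% early, over 60% late), the transition state is early; the per cent of the stretch says where it lies on the way, which is another measure.

Now I look at C5-C2 and C4-C9. 25% of the way along the stretch of the path in which the bonds change, the electronic energy at B3LYP-D3(BJ)/def2-SVP in the gas phase lies 24.2 kcal/mol above the complex of the two partners; C4-C9 measures 2.55 Å (bond order 0.18), C5-C2 measures 1.64 Å (0.78), C4-N6 measures 1.40 Å (1.15), N7-C5 measures 1.45 Å (1.05).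

Do the bonds change together or one after the other? Along the path C5-C2 changes before C4-C9, and along the path C4-N6 lags behind C4-C9.

Where on the stretch does each new bond pass the middle of its change? C5-C2 reaches half of its change at 19% of the stretch of the path in which the bonds change, and C4-C9 reaches half of its change at 48% of that stretch.

And the two bonds that break? C4-N6 reaches half of its change at 71% of that stretch, and N7-C5 reaches half of its change at 70% of that stretch.

Do C4-N6 and N7-C5 go as a pair? Along the path N7-C5 and C4-N6 change together. The path runs in two stages through a single transition state, with no minimum between them.

Now I turn to C4-N6 and N7-C5 again, with C4-C9 and C5-C2 beside them. 99% of the way along the stretch of the path in which the bonds change, the electronic energy at B3LYP-D3(BJ)/def2-SVP in the gas phase lies 42.1 kcal/mol below the complex of the two partners; C4-C9 measures 1.44 Å (bond order 1.20), C5-C2 measures 1.41 Å (1.36), C4-N6 measures 2.23 Å (0.10), N7-C5 measures 2.27 Å (0.10). At 99% of that stretch the path is not yet at its end: the energy there lies 40.3 kcal/mol above the minimum at the product end of the path. The step carries a reaction energy that comes to -82.4 kcal/mol between the minima at the two ends of the path, in electronic energy at B3LYP-D3(BJ)/def2-SVP in the gas phase.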